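Student: How high is the barrier when `CC(=O)NNC(C)N` splits into `[H]/N=[NH+]/[CH-]C` and `CC(N)=O`, and what does the transition state look like?

Tutor: Let me begin with what a forecaster made of it from the structures alone. The forecaster pictured an acetyl group handed over within one molecule, joined to a fragmentation. It reasoned that the free amino nitrogen would swing onto the carbonyl carbon through a ring of five atoms. The forecaster thought that the fragment left over would carry a positive nitrogen next to a negative carbon. It reasoned that such a separation of charge should be costly without any surroundings to support it, and that the amide set free would not pay for it. The step was therefore expected to cost energy overall. From that the forecaster inferred a transition state that would look like the products, with both breaking bonds already stretched. For the barrier, the forecaster argued that cleaving an amide bond and a carbon-nitrogen single bond in the same step should be expensive, and that the methyl group on the negative carbon should push the cost up. On the lengths, it reasoned that the bond from the amino nitrogen to its carbon would be the more stretched of the two. The forecaster thought the amide bond would stay shorter, since the incoming nitrogen should assist that cleavage.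

Now follow the labelled reaction yourself: `C[C:9](=O)[NH:6][NH:1][CH:4](C)[NH2:5]>>[H]/[N:6]=[NH+:1]/[CH-:4]C.C[C:9](=O)[NH2:5]`. The amino nitrogen N5 sits on C4. C4 is bonded to N1, N1 to N6, and N6 carries the acetyl carbon C9. C9-N5 forms, which closes the ring N5, C9, N6, N1, C4. C4-N5 breaks and N6-C9 breaks, so N5 departs with the acetyl group as acetamide.

Geometry comes next. At the saddle point the calculation gives lengths of 1.49 Å for C9-N5 and 2.23 Å for C4-N5 and 1.76 Å for N6-C9 at the transition state. For reference, the starting structure has a C4-N5 distance of 1.46 Å at the reactant end of the path and an N6-C9 distance of 1.37 Å.

How far has each bond come? A word on terms: by bond order is meant the Wiberg bond order in the IAO basis, by charge the IAO charge, at B3LYP-D3(BJ)/def2-SVP. The calculation finds that C9-N5 stands at 74% of its change in bond order at the transition state, and that C4-N5 stands at 71% of its change in bond order. For the amide bond, N6-C9 stands at 51% of its change in bond order. As for the course of the path, along the path the bonds change in one stage.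

Now your question about the height. The convention is this: the level is ωB97M-V/def2-TZVP//B3LYP-D3(BJ)/def2-SVP in the gas phase and the energies are given in electronic energy, unless something else is named; a barrier is counted from the minimum at the reactant end of the path. The calculation gives a barrier of 53.7 kcal/mol in electronic energy above the minimum at the reactant end of the path at ωB97M-V/def2-TZVP//B3LYP-D3(BJ)/def2-SVP in the gas phase. For the whole step it gives a reaction energy of 26.7 kcal/mol in electronic energy between the minima at the two ends of the path at ωB97M-V/def2-TZVP//B3LYP-D3(BJ)/def2-SVP in the gas phase.

That leaves the comparison, item by item. On the barrier, the blind forecast of 48.0 kcal/mol for the barrier in electronic energy above the minimum at the reactant end of the path at ωB97M-V/def2-TZVP//B3LYP-D3(BJ)/def2-SVP in the gas phase came out 5.7 kcal/mol too low. On the position of the transition state, the blind forecast that the transition state would be late holds: this is a late transition state. On the bond from C4 to the amino nitrogen, the blind forecast of 2.05 Å for C4-N5 at the transition state came out 0.18 Å too short. On the amide bond, the forecast of 1.85 Å for N6-C9 came out 0.09 Å too long, which counts as a hit.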